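On seeing the two structures, the forecaster thought of a dipole adding across a triple bond to close a ring. What do the drawings themselves say? Partner A is `C=CC[N+:3](=[CH2:8])[O-:1]`, which bears O1, N3 and C8, and partner B is `[CH:6]#[C:7]COC`, which bears C6 and C7. In the drawn product C8 is joined to C6 and O1 to C7, so a ring of five atoms closes, with the methoxymethyl group on C7. C8-C6 forms and O1-C7 forms. The whole change, with its labels, is `C=CC[N+:3](=[CH2:8])[O-:1].COC[C:7]#[CH:6]>>C=CC[N:3]1[CH2:8][CH:6]=[C:7](COC)[O:1]1`.

How high would the barrier be? The forecaster reasoned that the methoxymethyl group should pull only weakly on the triple bond and would not conjugate with it. It reasoned that both reactants would therefore count as unactivated. From this pairing it expected a barrier somewhat above that of activated cases.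

How long would the two new bonds be at the saddle point? The forecaster argued, mistakenly, that the carbon end of the dipole should be the more nucleophilic terminus toward the unsubstituted alkyne carbon; in a nitrone such as partner A, the more nucleophilic end is the oxygen. It expected the carbon-carbon contact to be the shorter of the two, and it expected the oxygen-carbon contact to the substituted carbon to be the longer.

Where on the path would the saddle point lie? The forecaster reasoned that the ring closure should release much energy. It expected a transition state on the reactant side, with both new bonds still long against their final values.

Now the calculation, one question at a time. What has to be known at the outset is whether the located structure is a proper saddle point, and how the path through it is built. The optimised structure has a single imaginary frequency of 407i cm-1, and the path has a single stage. The reacting atoms at this point form a ring of five atoms.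

What separates the two carbon atoms there? The geometry shows a C8-C6 distance of 2.15 Å at the transition state. The forecast of 2.20 Å for C8-C6 came out 0.05 Å too long, which counts as a hit. For scale, the same pair of atoms ends at a C8-C6 distance of 1.51 Å at the product end of the path.

And the oxygen contact? At the same saddle point stands an O1-C7 distance of 2.18 Å at the transition state. On this second length, the forecast of 2.40 Å for O1-C7 came out 0.22 Å too long. This pair of atoms ends at an O1-C7 distance of 1.36 Å at the product end of the path.

A length alone does not tell how much bonding is present, so a measure of bonding has to be fixed. For what comes next, the charges are IAO charges and the bond orders are of Wiberg's kind, in the IAO basis, at B3LYP-D3(BJ)/def2-SVP. By that measure C8-C6 has made 35% of its change in bond order at the transition state, and O1-C7 has made 26% of its change in bond order. For the pair, the two forming bonds have made 30% of their change in bond order on average. As to the place of the saddle point on the path, the blind forecast that the transition state would be early holds: this is an early transition state.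

What does the ring closure give back? An energy needs its convention stated beforehand: unless something else is named, an energy here is an enthalpy at ωB97M-V/def2-TZVP on geometries from B3LYP-D3(BJ)/def2-SVP in the gas phase, and a barrier is counted from the separated molecules. Between the two sides the computation yields a reaction energy of -50.4 kcal/mol in enthalpy between the separate, relaxed molecules of the two sides at ωB97M-V/def2-TZVP//B3LYP-D3(BJ)/def2-SVP in the gas phase.

What does reaching the saddle point cost each reactant? A splitting of the electronic energy answers that: the 11.8 kcal/mol of electronic energy to distort partner A, the 8.6 kcal/mol of electronic energy to distort partner B and the electronic interaction energy of -14.7 kcal/mol between them add up to the barrier of 5.7 kcal/mol in electronic energy above the separated molecules at B3LYP-D3(BJ)/def2-SVP in the gas phase.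

The remaining question is the height of the climb in the kind of energy that was asked for. The calculation finds a barrier of 11.4 kcal/mol in enthalpy above the separated molecules at ωB97M-V/def2-TZVP//B3LYP-D3(BJ)/def2-SVP in the gas phase. The blind forecast of 19.0 kcal/mol for the barrier in enthalpy above the separated molecules at ωB97M-V/def2-TZVP//B3LYP-D3(BJ)/def2-SVP in the gas phase came out 7.6 kcal/mol too high.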